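`CC/[CH:7]=[CH:8]/[CH:6]=[CH2:4].FC[CH:3]=[O:9]`

C4-C3 and C7-O9 are the two bonds that have to be made in `CC/[CH:7]=[CH:8]/[CH:6]=[CH2:4].FC[CH:3]=[O:9]>>CC[C@H:7]1[CH:8]=[CH:6][CH2:4][C@@H:3](CF)[O:9]1`. As drawn, from left to right, this step is a hetero-Diels-Alder reaction of a diene with a heterodienophile. The drawn structures supply the rest of the bookkeeping. C3-O9 drops to a single bond, C4-C6 drops to a single bond, C8-C7 drops to a single bond, and C6-C8 rises to a double bond. The methylene end C4 of the diene attaches to the aldehyde carbon C3, and the ethyl-bearing carbon C7 attaches to the aldehyde oxygen O9. The fluoromethyl group stays on C3, and the ethyl group stays on C7. The product has a six-membered ring made of C7, C8, C6, C4, C3 and O9. Its double bond lies between C8 and C6.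

The saddle point linking the two sides was optimised at B3LYP-D3(BJ)/def2-SVP, and the minima on both sides come from the same level. At the saddle point the reacting atoms form a ring of six atoms, and its shape is endo. The levels B3LYP/6-31G(d) and PBE0-D3(BJ)/def2-SVP enter, in that order, as single points on those geometries. How high is the barrier at each level? What energy separates the two sides at each of them? How far does each barrier differ from the one at the geometry's own level?

The setting, unless another is named: electronic energy, B3LYP-D3(BJ)/def2-SVP, the gas phase, with a barrier measured from the separated molecules.

The step has to pass a 13.4 kcal/mol barrier in electronic energy above the separated molecules at B3LYP-D3(BJ)/def2-SVP in the gas phase. The first single point gives a 19.8 kcal/mol barrier in electronic energy above the separated molecules at B3LYP/6-31G(d)//B3LYP-D3(BJ)/def2-SVP in the gas phase. The second single point gives an 11.6 kcal/mol barrier in electronic energy above the separated molecules at PBE0-D3(BJ)/def2-SVP//B3LYP-D3(BJ)/def2-SVP in the gas phase.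

The two ends of the step are treated in the same way. For the optimised minima, the calculation yields a reaction energy that comes to -31.3 kcal/mol in electronic energy between the separate, relaxed molecules of the two sides at B3LYP-D3(BJ)/def2-SVP in the gas phase. The first single point brings a reaction energy that comes to -24.6 kcal/mol in electronic energy between the separate, relaxed molecules of the two sides at B3LYP/6-31G(d)//B3LYP-D3(BJ)/def2-SVP in the gas phase. The second single point brings a reaction energy that comes to -39.4 kcal/mol in electronic energy between the separate, relaxed molecules of the two sides at PBE0-D3(BJ)/def2-SVP//B3LYP-D3(BJ)/def2-SVP in the gas phase.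

The barriers can now be set against the geometry's own level, in the same order. For the first single point, from B3LYP-D3(BJ)/def2-SVP to B3LYP/6-31G(d)//B3LYP-D3(BJ)/def2-SVP the barrier, counted from the separated molecules, rises by 6.4 kcal/mol; both barriers are in electronic energy in the gas phase. For the second single point, from B3LYP-D3(BJ)/def2-SVP to PBE0-D3(BJ)/def2-SVP//B3LYP-D3(BJ)/def2-SVP the barrier, counted from the separated molecules, falls by 1.8 kcal/mol; both barriers are in electronic energy in the gas phase.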